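Which bonds have to be made and broken, and between which labelled atoms, in `C[C:5]#[N+:4][O-:1].C[C@@H](Br)[CH:8]=[O:3]>>C[C@@H](Br)[C@@H:8]1[O:1][N:4]=[C:5](C)[O:3]1`?

The step drawn here, read from left to right, is a 1,3-dipolar cycloaddition of a nitrile oxide to a carbonyl group.

Two bonds form, C5-O3 and O1-C8. C5-N4 drops to a double bond, and O3-C8 drops to a single bond.

What sits at the reacting atoms? In the nitrile oxide, C5 carries a methyl group, N4 a formal positive charge and O1 a formal negative charge. In the aldehyde, C8 carries one hydrogen and a stereocentre, a carbon that holds bromine, a methyl group and a hydrogen.

What does the product contain? C8, O1, N4, C5 and O3 make up a five-membered ring, and N4 and O1 carry no formal charge. C8 is a new stereocentre.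

Every barrier is taken from the separated molecules; the geometries are those optimised in the gas phase, and a solvent model enters by single-point energies on them; all barriers rest on electronic energies from B3LYP-D3(BJ)/def2-SVP.

This step has a barrier of 6.9 kcal/mol in the gas phase and one of 9.7 kcal/mol in a conductor-like polarizable continuum model of acetonitrile, and the shift is +2.8 kcal/mol.

Among the steps counted for the class, 72 in all, eight of ten shifts lie from +2.3 kcal/mol to +3.5 kcal/mol, around a median of +2.8 kcal/mol; this step belongs to those counted and lies within that span.

With a further step of the class in view, the estimate of the barrier in the conductor-like model of acetonitrile is the value in the gas phase plus 2.8 kcal/mol; the margin on that is 0.7 kcal/mol, the span's greatest distance from the median; the margin takes up the spread of the shift: how near a continuum model comes to a real solvent is another matter.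

For the step at hand, 6.9 kcal/mol plus 2.8 kcal/mol gives 9.7 kcal/mol, the very value computed in the conductor-like model of acetonitrile, to the tenth; without the 2.8 kcal/mol of the rule the gap is 2.8 kcal/mol.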